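`C[CH:3]([CH:2]=[CH2:6])[CH2:7][CH2:9]N`

Student: Take C6-H9, H9-C9 and C3-C7 in `C[CH:3]([CH:2]=[CH2:6])[CH2:7][CH2:9]N>>C/[CH:3]=[CH:2]\[CH3:6].N[CH:9]=[CH2:7]`: which of these bonds have to be made, which have to be broken, and what barrier does the calculation give for the step?

Tutor: Sorted by what happens to the bonds, this step stands with steps that start from one molecule, from two public data sets, recomputed alike, in which likewise a carbon-hydrogen bond forms, a carbon-carbon bond breaks, a carbon-hydrogen bond breaks, two carbon-carbon single bonds become double bonds and a carbon-carbon double bond becomes a single bond. The class takes in which changing bonds share an atom and leaves out all else in a structure; in size the members go up to 10 non-hydrogen atoms.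

The reactant is an open-chain primary amine with one carbon-carbon double bond, between C2 and C6, at the end of the chain. C3 stands next to that double bond and carries a methyl group and one hydrogen. C7 is a methylene link from C3 to C9, and C9 carries the amino group, H9 and one further hydrogen. C6-H9 forms and H9-C9 breaks, so H9 moves from C9 to the end carbon C6. C3-C7 breaks, and the chain parts into two molecules. C6-C2 drops to a single bond, C3-C2 rises to a double bond, and C9-C7 rises to a double bond. At the saddle point, the reacting atoms C2, C3, C6, C7, C9 and H9 form a ring of six atoms. One product is a cis alkene, in which C6 is now a methyl group; the other is ethenamine, with the amino group on the double-bonded C9.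

Barriers from the minimum at the reactant end of the path, in electronic energy, in the gas phase, on geometries optimised at B3LYP-D3(BJ)/def2-SVP. From M06-2X/def2-TZVP to ωB97M-V/def2-TZVP this step's barrier goes from 57.2 kcal/mol to 58.9 kcal/mol: by +1.7 kcal/mol. Eight of ten of the 50 steps of its class computed alike show a move between -0.1 kcal/mol and +2.0 kcal/mol, with a median of +1.3 kcal/mol: this step lies inside that span. The allowance, 1.4 kcal/mol, is larger than the class's median move, +1.3 kcal/mol: on a next step of this class computed alike expect the barrier at ωB97M-V/def2-TZVP within 1.4 kcal/mol of the barrier at M06-2X/def2-TZVP with the median added, as in eight of ten or more of these steps; on a single step the median may bring the sum nearer or take it further off. If nothing is added, this step's barrier at M06-2X/def2-TZVP is 1.7 kcal/mol off the one at ωB97M-V/def2-TZVP; with the median added the sum reads 58.5 kcal/mol and misses by 0.4 kcal/mol: within the allowance. The 50 steps counted include this step.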